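How far along its path does the saddle point of this step lie, and where does that stand among the steps of its kind?

Begin at the reactant end of the path, before any bond has started to change. Two separate molecules stand there, and the whole step, with its reacting atoms labelled, is drawn as `[CH2:5]=[S+:6][O-:7].FC(F)(F)[C:4]#[CH:2]>>FC(F)(F)[C:4]1=[CH:2][O:7][S:6][CH2:5]1`. The step drawn here, read from left to right, is a 1,3-dipolar cycloaddition of a sulfine (a thiocarbonyl oxide) to an alkyne.

Take the sulfine `[CH2:5]=[S+:6][O-:7]` on its own. It is a chain of three atoms: the methylene carbon C5, the sulfur S6 and the oxygen O7. C5 carries two hydrogens and is double-bonded to S6. S6 carries the formal positive charge, and O7, held to S6 by a single bond, carries the formal negative charge.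

Now take the alkyne `[CH:2]#[C:4]C(F)(F)F`. Its two reacting atoms are C4 and C2, joined by the triple bond. C2 carries one hydrogen. C4 carries the trifluoromethyl group, whose carbon bears three fluorines and is itself no reacting atom. That group is the one substituent on the reacting atoms; everything else on them is hydrogen.

Go next to the product end, `FC(F)(F)[C:4]1=[CH:2][O:7][S:6][CH2:5]1`. Walk round its ring from C4 to C2, on to O7, to S6, to C5 and back to C4: a ring of five atoms. S6 and O7 carry no formal charges in this structure. C2 still has its hydrogen, C4 its trifluoromethyl group and C5 its two hydrogens.

Set the two ends side by side and the changes can be named. Two bonds form. C5-C4 is a new bond from the methylene carbon to the carbon bearing the trifluoromethyl group. O7-C2 is a new bond from the oxygen to the carbon bearing the hydrogen. Each of these joins one atom of the sulfine to one atom of the alkyne. The sulfine therefore enters through the two ends of its chain, with S6 between them. C5-S6 drops to a single bond. C4-C2, triple in the alkyne, is a double bond in the product. S6-O7 is drawn as a single bond on both sides. Between the two ends lies the saddle point, where C5, C4, C2, O7 and S6 form a ring of five atoms.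

Counted from the complex of the two partners, the energies are electronic, at B3LYP-D3(BJ)/def2-SVP in the gas phase; how far a bond has come is measured by the share made of its change in Wiberg bond order from end to end of the path. This step's barrier is 15.0 kcal/mol and its reaction energy -66.7 kcal/mol. The saddle point has C5-C4 at 2.24 Å (bond order 0.32) and O7-C2 at 2.14 Å (bond order 0.31). There the two forming bonds have come 29% of their way on the mean; in its class, 405 steps computed alike, the median is 30% and eight of ten lie between 28% and 31%: this step lies at the lower edge of that span, within a point of its end. Cut in two at their median reaction energy, -57.5 kcal/mol, these steps stand so: the more downhill half has its saddle points at a median of 29%, the other half at 30%: within a point of each other: in this class the two halves do not part; this step is of the more downhill half. Three classes, computed alike and ordered by their median reaction energies, each with that median and, behind it, the median of how far the bonds have come at its saddle points: this step's class, 405 steps: -57.5 kcal/mol, 30%; a [2+2] cycloaddition of two ketenes to a 4-alkylidene beta-lactone (the diketene type), 251 steps: -30.8 kcal/mol, 33%; an azide-tetrazole ring closure, 382 steps: +0.9 kcal/mol, 36%. Eight of ten or more of the steps of this step's class keep within 2 points of its median; allow for as much on a next step of the class. A basis as small as def2-SVP describes oxidised sulfur poorly. On the same geometries the more reliable ωB97M-V/def2-TZVP gives this step a barrier of 22.2 kcal/mol and a reaction energy of -55.7 kcal/mol. At ωB97M-V/def2-TZVP the median reaction energy for this step's class would be about -50 kcal/mol in place of -57.5 kcal/mol. At ωB97M-V/def2-TZVP the median reaction energy for the azide-tetrazole ring closure would be about -5 kcal/mol in place of +0.9 kcal/mol, so over half of the steps counted for it are downhill, not uphill.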